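Note to self: start at the reactant end of the path, where no bond has begun to change and there are still two molecules: `N#CC[N:5]=[N+:2]=[N-:8].COC(OC)[CH:6]=[CH2:7]>>COC(OC)[C@@H:6]1[N:8]=[N:2][N:5](CC#N)[CH2:7]1`. As drawn, from left to right, this step is a 1,3-dipolar cycloaddition of an azide to an alkene.

The azide is `N#CC[N:5]=[N+:2]=[N-:8]`. Read along its chain: N5 carries the substituent, N2 is the central nitrogen with the formal plus charge, and N8 is the bare terminal nitrogen with the formal minus charge. As drawn, N5 is double-bonded to N2, and N2 is double-bonded to N8. The substituent on N5 is a cyanomethyl group: a methylene carbon bonded to N5 that carries the cyano group.

The alkene is `COC(OC)[CH:6]=[CH2:7]`. C7 is its methylene end, with two hydrogens and no substituent. C6 carries one hydrogen and a dimethoxymethyl group, whose carbon is bonded directly to C6 and bears two methoxy groups and one hydrogen.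

Now the bonds. Two bonds form between the molecules: N5-C7 and N8-C6. So the nitrogen with the substituent goes to the carbon without one, and the bare terminal nitrogen goes to the carbon with the dimethoxymethyl group. N5-N2 drops to a single bond, and C7-C6 drops to a single bond. N2-N8 is drawn double on both sides of the arrow.

The product is `COC(OC)[C@@H:6]1[N:8]=[N:2][N:5](CC#N)[CH2:7]1`. As drawn, it has no formal charges. N5, N2, N8, C6 and C7 are closed into a ring, with N5 single-bonded to N2 and C7, and N8 double-bonded to N2 and single-bonded to C6. N5 still carries the cyanomethyl group. C6 still carries the dimethoxymethyl group and its hydrogen. C7, with its two hydrogens, lies between N5 and C6 in the ring. C6 is drawn as a stereocentre, with one configuration given. None of the bonds inside the cyano group or the methoxy groups is among those that change.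

Between the two ends of the path lies the saddle point, where the reacting atoms form a ring of five atoms.

A bond's progress is the share made of its change in Wiberg bond order from end to end of the path; the energies, electronic, in the gas phase, at B3LYP-D3(BJ)/def2-SVP, count from the complex of the two partners. The step has a barrier of 15.6 kcal/mol and a reaction energy of -26.2 kcal/mol. The saddle point in numbers: N5-C7 2.16 Å (bond order 0.32) and N8-C6 2.18 Å (bond order 0.33). 33%: so far, on the mean, the two forming bonds have come at the saddle point; over 434 steps of the class, computed alike, the median is 35%, and the middle eight tenths run from 26% to 39%: this step lies inside that span. Cut in two at their median reaction energy, -21.0 kcal/mol, these steps part so: the more downhill half has its saddle points at a median of 34%, the other half at 37%: in this class the bonds have come less far at the saddle points of the more downhill steps; this step is of the more downhill half. From class to class: of the 87 classes computed alike, the third whose median reaction energies are the most downhill (-107.9 kcal/mol to -31.5 kcal/mol) has its classes' saddle points at a median of 27%, the middle third 39%, the third at the uphill end (-9.5 kcal/mol to +39.7 kcal/mol) 51%; this step's class, at -21.0 kcal/mol, is of the middle third; for related steps textbooks know this direction, the more downhill the earlier the saddle point, as the Hammond postulate. A next step of this step's class has 9 points to allow for around the class's median: eight of ten or more of its steps keep within that; less far the more downhill that next step is.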